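The methylthio member: `CS[CH:5]=[C:2]=O.COC(=O)OC[CH:1]=[O:8]>>COC(=O)OC[C@@H:1]1[C@@H:5](SC)[C:2](=O)[O:8]1`

The fluoro member: `O=[C:2]=[CH:5]F.COC(=O)OC[CH:1]=[O:8]>>COC(=O)OC[C@H:1]1[C@H:5](F)[C:2](=O)[O:8]1`

Taken from left to right as drawn, the one reaction is a [2+2] cycloaddition of a ketene with a carbonyl compound to a beta-lactone and so is the other.

Both left-hand sides hold the same aldehyde, `COC(=O)OC[CH:1]=[O:8]`, and the reacting atoms carry the same labels in both members. The aldehyde brings C1, double-bonded to O8, with a methylene carbon linking C1 to the methyl carbonate end. Beside it on each left-hand side stands a ketene: C5 is double-bonded to C2, and C2 is double-bonded to an oxygen of its own. The methylthio member's ketene is `CS[CH:5]=[C:2]=O`, the fluoro member's is `O=[C:2]=[CH:5]F`. The right-hand side of each member is a single molecule with a four-membered ring. That ring runs C1, C5, C2, O8 and back to C1, and the ketene's oxygen stays outside it as a carbonyl oxygen on C2. Two bonds are new on the right-hand side: C5-C1 forms and C2-O8 forms. Gone on that side are the double bonds between C5 and C2 and between C1 and O8: C5-C2 drops to a single bond, and C1-O8 drops to a single bond. The one changed group is the substituent on C5: a methylthio group, attached through sulfur, in the methylthio member, and a fluorine atom in the fluoro member. On the left-hand side that group sits directly on C5, an atom whose bonds change, and on the right-hand side it sits on the same atom, a ring carbon bonded to C1 and C2.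

A difference of 1.0 kcal/mol or less is too close to call; above that, the lower reaction energy is the more negative or less positive one; neither the level nor the medium changes: each number is a reaction energy at B3LYP-D3(BJ)/def2-SVP in the gas phase; a reaction energy is, for both members, the difference between the separate, relaxed molecules of the two sides, left-hand side subtracted from right-hand side; the structures of reactants and products were optimised once, at B3LYP-D3(BJ)/def2-SVP, and their harmonic frequencies come from that level too; in the free energies the temperature is 298.15 K and each molecule is an ideal gas at 1 atm; where two molecules become one, the free motion of two is traded for vibration in one, and the entropy so lost puts the reaction energy in free energy above the electronic one.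

Taken in electronic energy, the reaction energy is -33.3 kcal/mol in the methylthio member's case and -45.6 kcal/mol in the fluoro member's; the difference comes to 12.3 kcal/mol, and the lower value belongs to the fluoro member.

In free energy the reaction energy of the methylthio member is -15.6 kcal/mol and that of the fluoro member -28.2 kcal/mol; the difference comes to 12.6 kcal/mol, and the lower value belongs to the fluoro member.

On paper, the fluoro member's reaction forwards and the methylthio member's backwards add up to an exchange, whose energy is the fluoro member's reaction energy less the methylthio member's.

On going from electronic energy to free energy the reaction energy of the methylthio member shifts by +17.7 kcal/mol, the one of the fluoro member by +17.4 kcal/mol; that takes the difference from -12.3 kcal/mol to -12.6 kcal/mol: a change of 0.3 kcal/mol.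

For 461 pairs from 357 reactions of the class, signs aside, the median is 18.1 kcal/mol for a reaction energy's shift and 0.3 kcal/mol for a difference's change, and 0.7 kcal/mol bounds the change in eight pairs out of ten; ranking is possible in electronic energy for 393 pairs: in free energy the ranking comes out the same in 378, opposite in none, too close to call in 15; that count includes this pair.

On a further pair from this class, take the difference as it stands in electronic energy and use that value in free energy: eight pairs out of ten stay within 0.7 kcal/mol; of the 393 ranked pairs the ranking survives in 378; one reaction energy alone shifts by 18.1 kcal/mol in the median, at least double the 0.3 kcal/mol of a difference; the accuracy of the harmonic treatment is not what these counts test.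

This pair's own difference changes by 0.3 kcal/mol between the two settings, within the rule's 0.7 kcal/mol; the ranking is the same both times: the fluoro member lies lower in electronic energy and in free energy.

How often such an estimate holds was counted on some computed cases of the class; for further cases it may hold less often.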